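`CO[CH:1]=[C:7]=O.CO[C:8](OC)=[CH2:5]>>CO[C@H:1]1[C:7](=O)[CH2:5][C:8]1(OC)OC`

`O=[C:7]=[CH:1]F.CO[C:8](OC)=[CH2:5]>>CO[C:8]1(OC)[C@@H:1](F)[C:7](=O)[CH2:5]1`

Taken from left to right as drawn, the one reaction is a [2+2] cycloaddition of a ketene with an alkene to a cyclobutanone and so is the other.

One group differs between the two reactions: the substituent on C1, a methoxy group in the methoxy member and a fluoro group in the fluoro member. Left-hand side, both members: two separate molecules. One is the ketene, where C1 carries that group plus a hydrogen and is double-bonded to C7, and C7 is double-bonded to its oxygen. The other is the same alkene in both, with C5 as a methylene end double-bonded to C8, and C8 carrying two methoxy groups of its own. Right-hand side, both members: one molecule, the cyclobutanone, with a ring of four carbons. Around that ring stand C1, C7, C5, C8 in this order, and C7 is the ketone carbon. Bonds, alike in both members: C1-C8 is a new bond and C7-C5 is a new bond. C1-C7 drops to a single bond, and C5-C8 drops to a single bond. The changed group sits on C1 on both sides, directly on an atom whose bonds change. On the left C1 has C7 as its carbon neighbour; on the right C1 is a ring carbon between C7 and C8, with the group bonded to it.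

Neither the kind of energy nor the level changes: each number is an electronic reaction energy at B3LYP-D3(BJ)/def2-SVP; reactants and products keep their gas-phase structures, and the solvent model is applied to these in a single-point calculation; right-hand side less left-hand side, taken between the separate, relaxed molecules of the two sides: that is either member's reaction energy; two reaction energies within 1.0 kcal/mol of each other are too close to call; otherwise the more negative one is named as the lower.

The reaction energies in the gas phase are -35.8 kcal/mol (the methoxy member) and -38.0 kcal/mol (the fluoro member): the fluoro member is lower in reaction energy by 2.2 kcal/mol.

The methoxy member has a reaction energy of -35.7 kcal/mol in a conductor-like polarizable continuum model of toluene, the fluoro member one of -38.8 kcal/mol: the fluoro member is lower in reaction energy by 3.1 kcal/mol.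

Run the fluoro member's reaction forwards and the methoxy member's backwards, on paper: the energy of that exchange is the fluoro member's reaction energy less the methoxy member's.

Between the gas phase and the conductor-like model of toluene the shifts in reaction energy are +0.1 kcal/mol for the methoxy member, -0.8 kcal/mol for the fluoro member; the difference reads -2.2 kcal/mol in the gas phase and -3.1 kcal/mol in the conductor-like model of toluene and so changes by 0.9 kcal/mol.

Within the class (45 counted pairs from 58 reactions), 0.3 kcal/mol is the median size of a difference's change, 0.8 kcal/mol that of a reaction energy's shift; in eight pairs out of ten the change is 0.4 kcal/mol or less; of 39 pairs with a lower member in the gas phase, that member is still the lower in the conductor-like model of toluene in 39, the other one in none, and the call is too close in none; that count includes this pair.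

If the pair is a new one of this class, no correction is applied: the difference in the gas phase is taken over in the conductor-like model of toluene, and eight times out of ten that misses by 0.4 kcal/mol or less; in 39 of the 39 ranked pairs the lower member stays the same; one reaction energy alone shifts by 0.8 kcal/mol in the median, at least double the 0.3 kcal/mol of a difference; the 0.4 kcal/mol reflects how the differences scatter, not how accurate the continuum model is.

For this pair the rule is off by 0.9 kcal/mol, a miss outside the 0.4 kcal/mol that covers eight pairs in ten; in the gas phase as in the conductor-like model of toluene, the lower reaction energy belongs to the fluoro member.

How often such an estimate holds was counted on some computed cases of the class; for further cases it may hold less often.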